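The frontier orbital energies of the two molecules in `N#C[C:7]#[N+:1][O-:6].CCN(C)[C:2]#[N:9]>>CCN(C)[c:2]1[o:6][n:1][c:7](C#N)[n:9]1` are the natural place to open this case. As drawn, from left to right, this step is a 1,3-dipolar cycloaddition of a nitrile oxide to a cyano group. Partner A is `N#C[C:7]#[N+:1][O-:6]`, which bears N1, O6 and C7, and partner B is `CCN(C)[C:2]#[N:9]`, which bears C2 and N9. For all that comes below, unless the sentence names something else, read every energy as electronic energy at M06-2X/def2-TZVP on geometries from B3LYP-D3(BJ)/def2-SVP in the gas phase and every barrier as measured from the complex of the two partners. Partner A has the HOMO of partner A at -8.4 eV at B3LYP-D3(BJ)/def2-SVP and the LUMO of partner A at -2.3 eV at B3LYP-D3(BJ)/def2-SVP. Partner B has the HOMO of partner B at -6.6 eV at B3LYP-D3(BJ)/def2-SVP and the LUMO of partner B at 1.0 eV at B3LYP-D3(BJ)/def2-SVP. Which pairing of an occupied with an empty orbital lies closer? The gap from the HOMO of partner B to the LUMO of partner A at B3LYP-D3(BJ)/def2-SVP, 4.3 eV, is smaller than the gap from the HOMO of partner A to the LUMO of partner B at B3LYP-D3(BJ)/def2-SVP, 9.4 eV.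

Now the structures as drawn. In partner A, O6 is bonded to N1, N1 is triply bonded to C7, and C7 carries the cyano group. In partner B, C2 is triply bonded to N9 and carries the ethylmethylamino group. Two bonds must form, C7-N9 and O6-C2, and they close a five-membered ring of C2, O6, N1, C7 and N9. The cyano group and the ethylmethylamino group each stand on an atom that takes a new bond. Throughout, charges are IAO charges and bond orders are Wiberg bond orders in the IAO basis, at B3LYP-D3(BJ)/def2-SVP.

Do the two new bonds arise in a single event or by way of an intermediate? Where on the path does the saddle point lie? Along the path the bonds change in one stage, and the saddle point is early. The optimised saddle point has 1.96 Å for C7-N9 and 2.58 Å for O6-C2 at the transition state. Against these stand C7-N9 at 1.37 Å at the product end of the path and O6-C2 at 1.35 Å. Which of the two new bonds carries the greater bond order at the saddle point? The bond order of C7-N9 at the transition state, 0.35, is larger than that of O6-C2, 0.12. C7-N9 stands at 28% of its change in bond order at the transition state, and O6-C2 stands at 10% of its change in bond order. Along the path O6-C2 lags behind C7-N9.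

Which partner gives up electrons on the way to this structure? Partner B has given up 0.16 e of charge at the transition state, and partner A has taken up 0.16 e of charge at the transition state. What does it cost to bend each partner into shape? The electronic distortion energy of partner B at B3LYP-D3(BJ)/def2-SVP in the gas phase, 2.1 kcal/mol, is smaller than that of partner A, 21.5 kcal/mol. Set against that cost is an electronic interaction energy of -14.0 kcal/mol between the two distorted partners at the transition state at B3LYP-D3(BJ)/def2-SVP in the gas phase.

How high is the barrier? The calculation gives a barrier that comes to 20.6 kcal/mol in electronic energy above the complex of the two partners at M06-2X/def2-TZVP//B3LYP-D3(BJ)/def2-SVP in the gas phase. Where does the step end? Its two ends are separated by a reaction energy of -60.0 kcal/mol in electronic energy between the minima at the two ends of the path at M06-2X/def2-TZVP//B3LYP-D3(BJ)/def2-SVP in the gas phase.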